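Let us draw both molecules side by side and read what sits on each reacting atom. On the left of the board stands `[Cl:4][C:1][Cl:3]`. Its carbon, C1, carries two chlorine atoms, Cl3 and Cl4, and has two bonds in all. Beside it stands `COC(=O)[C:2]#[C:9]C`. There C2 and C9 are joined by a triple bond; C2 carries the ester group and C9 carries a methyl group. On the right we write `COC(=O)[C:2]1=[C:9](C)[C@@:1]1([Cl:4])[Cl:3]`.

Now we compare the two sides atom by atom. C1-C9 forms and C1-C2 forms, and C1 has four bonds on the right. C9-C2 is drawn triple on the left and double on the right. The ester group stays on C2, the methyl group stays on C9, and both chlorine atoms stay on C1. The molecule on the right has a three-membered ring.

The step drawn here, read from left to right, is an addition of a singlet carbene to an alkyne (a cyclopropene forms).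

For the bonds we keep one convention throughout: charges are IAO charges and bond orders are Wiberg bond orders in the IAO basis.

Two new bonds share the atom C1, and that gives us our questions. Where along the path does the transition state lie? Do C1-C9 and C1-C2 change together, or one after the other? How high is the barrier, and what reaction energy separates the two ends of the path?

We also fix the terms for the energies: the level is B3LYP-D3(BJ)/def2-SVP in the gas phase and the energies are given in electronic energy, unless something else is named; a barrier is counted from the complex of the two partners.

On the board we now keep two columns, one for C1-C9 and one for C1-C2. In each column goes a distance and a bond order, and beside them goes an energy. Let us look at C1 and how it stands to C9 and to C2. At 22% of the stretch of the path in which the bonds change the electronic energy at B3LYP-D3(BJ)/def2-SVP in the gas phase is 2.6 kcal/mol above the complex of the two partners, with C1-C9 at 2.22 Å (bond order 0.24), C1-C2 at 2.59 Å (0.19).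

And the transition state, where on that stretch does it lie? The transition state comes at 22% of the stretch of the path in which the bonds change. How do we judge that position? Judged by how far the bond changes have come, the transition state is early.

The climb comes out as a 2.6 kcal/mol barrier in electronic energy above the complex of the two partners at B3LYP-D3(BJ)/def2-SVP in the gas phase. Beside it stands a 5.5 kcal/mol barrier in electronic energy above the complex of the two partners at ωB97M-V/def2-TZVP//B3LYP-D3(BJ)/def2-SVP in the gas phase.

Back to our two columns, and to the saddle point itself. How do the two new bonds compare there? At the transition state, C1-C9 and C1-C2 are about equally far along.

Now we take each bond over the whole stretch and ask where it passes the midpoint of its change. C1-C9 reaches half of its change at 38% of the stretch of the path in which the bonds change. C1-C2 reaches half of its change at 53% of that stretch.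

Does the path divide into separate stages? Along the path the bonds change in one stage.

Past the saddle point, we fill in our two columns once more and look again at the three carbons of the forming ring. At 76% of the stretch of the path in which the bonds change the electronic energy at B3LYP-D3(BJ)/def2-SVP in the gas phase is 29.8 kcal/mol below the complex of the two partners, with C1-C9 at 1.47 Å (bond order 1.01), C1-C2 at 1.96 Å (0.64). At 76% of that stretch the path is not yet at its end: the energy there lies 35.8 kcal/mol above the minimum at the product end of the path. The step as a whole has a -65.6 kcal/mol reaction energy in electronic energy between the minima at the two ends of the path at B3LYP-D3(BJ)/def2-SVP in the gas phase.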